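`[H]/[N:4]=[C:9](\N)[CH2:2]/[CH:6]=C\O`

Question: how does the vinyl carbon C6 move from C2 to N4 in `[H]/[N:4]=[C:9](\N)[CH2:2]/[CH:6]=C\O`, what does the transition state look like, and what does the passage cost?

The forecaster could see the two drawn structures, the list of bonds that change, and the name of the method and the medium. It could see no energy, no distance and no bond order from the calculation. The reactant `[H]/[N:4]=[C:9](\N)[CH2:2]/[CH:6]=C\O` carries an amidine carbon C9 that is doubly bonded to N4, singly bonded to an amino group and singly bonded to the methylene carbon C2. C2 in turn is joined to C6, one end of a double bond whose other carbon bears a hydroxyl group. In the product `[CH2:2]=[C:9](N)[NH:4]/[CH:6]=C\O` the carbon C6 stands on N4. As drawn, N4-C6 forms and C6-C2 breaks. C9-C2 rises to a double bond and N4-C9 drops to a single bond. The reacting atoms C2, C9, N4 and C6 form a ring of four atoms at the transition state.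

From these structures the forecaster reasoned that C6 would have to cross the three-atom unit while partly bound to both of its ends. It expected poor overlap on that passage, and it therefore expected the migration to be costly. The forecaster thought that the hydroxyl oxygen on the carbon next to C6 would push electron density toward C6, and it thought that N4 would take up the migrating carbon readily. It argued that some ionic character in the transition state should bring the cost down somewhat, yet the barrier was still expected to stay high. On the energy balance, the forecaster judged that the exchange of a carbon-nitrogen double bond for a carbon-carbon double bond should cost some energy. It concluded that the transition state would therefore be late. Both partial bonds were expected to be stretched beyond ordinary single bonds.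

Now the calculation, beginning with geometry. The migrating carbon starts from a C6-C2 distance of 1.50 Å at the reactant end of the path. At the saddle point the optimised structure has a C6-C2 distance of 1.75 Å at the transition state. For this breaking bond, the forecast of 2.10 Å for C6-C2 is 0.35 Å longer than the calculated value. The new bond is the next to ask about: the same structure shows an N4-C6 distance of 1.54 Å, and the path ends with an N4-C6 distance of 1.39 Å at the product end of the path. The blind forecast of 1.95 Å for N4-C6 at the transition state is 0.41 Å longer than the calculated value.

How far have the two bonds come? A word on the measures: bond orders are Wiberg bond orders in the IAO basis and charges are IAO charges, at B3LYP-D3(BJ)/def2-SVP. The saddle point has N4-C6 with a bond order of 0.82 at the transition state and C6-C2 with a bond order of 0.73. Counted as progress, N4-C6 stands at 74% of its change in bond order, while C6-C2 stands at 29% of its change in bond order. The two bonds that only change order stand beside them: C9-C2 with a bond order of 1.10 and N4-C9 with a bond order of 1.42. The mean is the measure of the position on the path: on average the two forming and breaking bonds stand at 52% of their change in bond order. Regarding that position, the blind forecast that the transition state would be late does not hold: the saddle point is central.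

What remains is the height of the passage. For the energies, the level is ωB97M-V/def2-TZVP//B3LYP-D3(BJ)/def2-SVP in the gas phase and the energies are given in electronic energy, unless something else is named; a barrier is counted from the minimum at the reactant end of the path. The two ends of the path are separated by a reaction energy in electronic energy between the minima at the two ends of the path at ωB97M-V/def2-TZVP//B3LYP-D3(BJ)/def2-SVP in the gas phase that comes to 10.5 kcal/mol. Two other functionals are looked at beforehand: one gives a barrier of 74.3 kcal/mol in electronic energy above the minimum at the reactant end of the path at B3LYP-D3(BJ)/def2-SVP in the gas phase. The other yields a barrier of 76.2 kcal/mol in electronic energy above the minimum at the reactant end of the path at M06-2X/def2-TZVP//B3LYP-D3(BJ)/def2-SVP in the gas phase. The migration of C6 then comes out with a barrier of 75.8 kcal/mol in electronic energy above the minimum at the reactant end of the path at ωB97M-V/def2-TZVP//B3LYP-D3(BJ)/def2-SVP in the gas phase. Against this value, the blind forecast of 40.0 kcal/mol for the barrier in electronic energy above the minimum at the reactant end of the path at ωB97M-V/def2-TZVP//B3LYP-D3(BJ)/def2-SVP in the gas phase lies 35.8 kcal/mol under the calculated value.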